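In `CC(C)O[C:1](/[CH:3]=[N:5]/C)=[N+:8]=[N-:4]>>CC(C)O[c:1]1[cH:3][n:5](C)[n:4][n:8]1`, one bond has to be made, N5-N4, and no bond has to be broken outright. As drawn, from left to right, this step is a ring closure of an alpha-diazoimine to a 1,2,3-triazole. The reactant holds an open chain that runs through N4, N8, C1, C3 and N5. C1 carries the isopropoxy group, C3 carries one hydrogen and N5 carries the methyl group, and these three groups keep their places in the product as drawn. N8 bears the formal positive charge and N4 the formal negative charge, whereas the product as drawn has no formal charges. N4 is a terminal atom with a single neighbour, N8. N5 has two neighbours, C3 and the methyl carbon. Joining the two ends of the chain gives N4 a second neighbour and N5 a third. The triazole as drawn is a five-membered ring, and the isopropoxy oxygen stands outside it. N5-C3 and C1-N8 drop to single bonds, and C3-C1 rises to a double bond.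

What is open: where along the path these changes take place, how high the barrier is, and what the reaction energy comes to. In the calculation, the level is B3LYP-D3(BJ)/def2-SVP in the gas phase and the energies are given in electronic energy, unless something else is named; a barrier is counted from the minimum at the reactant end of the path. For the bonds, the bond orders are of Wiberg's kind, in the IAO basis and the charges are IAO charges.

Where does the transition state lie? The transition state lies at 25% of the stretch of the path in which the bonds change. How far have the bond changes come there? Judged by how far the bond changes have come, the transition state is early. How many stages does the path have? The path has a single stage.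

The atoms to watch are N5 and N4, the two ends of the chain, and 25% into the stretch of the path in which the bonds change, the electronic energy at B3LYP-D3(BJ)/def2-SVP in the gas phase stands at 6.1 kcal/mol above the minimum at the reactant end of the path; N5-N4 is 2.37 Å long (bond order 0.28). How high is the barrier? The climb comes out as a 6.1 kcal/mol barrier in electronic energy above the minimum at the reactant end of the path at B3LYP-D3(BJ)/def2-SVP in the gas phase. Beside it stands an 8.0 kcal/mol barrier in electronic energy above the minimum at the reactant end of the path at ωB97M-V/def2-TZVP//B3LYP-D3(BJ)/def2-SVP in the gas phase.

At what place in the stretch does the new bond N5-N4 reach the midpoint of its change? N5-N4 reaches half of its change at 62% of the stretch of the path in which the bonds change. Then N5 and N4 come back into view, and 97% into the stretch of the path in which the bonds change, the electronic energy at B3LYP-D3(BJ)/def2-SVP in the gas phase stands at 21.1 kcal/mol below the minimum at the reactant end of the path; N5-N4 is 1.41 Å long (bond order 1.19). The point at 97% of that stretch is not the path's end: its energy stands 9.7 kcal/mol above the minimum at the product end of the path. The step has a reaction energy in electronic energy between the minima at the two ends of the path at B3LYP-D3(BJ)/def2-SVP in the gas phase that comes to -30.8 kcal/mol.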